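How much does the ring on the ketone change the barrier when methanol passes two of its hydrogens to the carbonyl group? That is your question, so let us begin with the drawings and work forward from them.

Take the 4-(methoxycarbonyl)phenyl member, drawn with labels on the reacting atoms: `[CH3:1][OH:9].COC(=O)c1ccc([C:4](C(F)F)=[O:8])cc1>>[CH2:1]=[O:9].COC(=O)c1ccc([C@H:4](C(F)F)[OH:8])cc1`. Look at the ketone. C4 is the carbonyl carbon, double-bonded to O8, and it carries two groups: a difluoromethyl group and the ring, joined directly. Now look at methanol, `[CH3:1][OH:9]`. C1 bears H1, and O9 bears H9. On the right stand formaldehyde, `[CH2:1]=[O:9]`, and the alcohol, `COC(=O)c1ccc([C@@H:4]([OH:8])C(F)F)cc1`. Two bonds form, H1-C4 and H9-O8. Two bonds break, H1-C1 and O9-H9. C1-O9 rises to a double bond, and C4-O8 drops to a single bond. The same labels serve in all four members.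

What differs between the members? The difluoromethyl group on C4 is common to all four, and so is the methanol partner. The change lies on the ring. In `COC(=O)c1ccc([C:4](=[O:8])C(F)F)cc1` an ester group stands para to the ring carbon that carries C4. In `O=C(c1cc(F)cc(F)c1)C(F)F`, the 3,5-difluorophenyl member, two fluorines stand meta to that carbon. In `O=C(c1cccc(C(F)(F)F)c1)C(F)F`, the 3-(trifluoromethyl)phenyl member, a trifluoromethyl group stands meta. In `COc1cccc(C(=O)C(F)F)c1`, the 3-methoxyphenyl member, a methoxy group stands meta. So three members carry their groups at meta positions and one at the para position, and in each of them the group sits on the ring, away from the reacting atoms.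

Before any number, here is what a forecaster would say from these drawings alone. The forecaster reasoned that the ranking should turn on the ring. It argued that a ring that leaves the carbonyl carbon more electron-poor should lower the barrier, and that a ring feeding electron density into the carbonyl should raise it. The forecaster expected that the two fluorines would make the most electron-poor ring and give the lowest barrier. The single trifluoromethyl group should come next, with somewhat less total withdrawal than two fluorines. The para ester group should come third, as an activator slightly less effective in this step than the meta trifluoromethyl group. The meta methoxy group was thought to be only a weak inductive withdrawer, and that ring should give the highest barrier.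

Now we can put energies on all this. The level is ωB97M-V/def2-TZVP//B3LYP-D3(BJ)/def2-SVP in the gas phase and the energies are given in electronic energy, unless something else is named; a barrier is counted from the separated molecules.

The blind forecast that the barriers would rise in the order the 3,5-difluorophenyl member, the 3-(trifluoromethyl)phenyl member, the 4-(methoxycarbonyl)phenyl member and the 3-methoxyphenyl member stays open: the calculation does not settle it: in rising order of the barrier in electronic energy above the separated molecules at ωB97M-V/def2-TZVP//B3LYP-D3(BJ)/def2-SVP in the gas phase: the 3,5-difluorophenyl member, 30.4 kcal/mol, and the 3-(trifluoromethyl)phenyl member, 30.6 kcal/mol, and the 4-(methoxycarbonyl)phenyl member, 30.6 kcal/mol, and the 3-methoxyphenyl member, 31.3 kcal/mol, about the same.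

The spread across the four comes to a range of 0.9 kcal/mol between the lowest and the highest value of the barrier in electronic energy above the separated molecules at ωB97M-V/def2-TZVP//B3LYP-D3(BJ)/def2-SVP in the gas phase in the series. Beside it stands a range of 1.0 kcal/mol between the lowest and the highest value of the barrier in electronic energy above the separated molecules at B3LYP-D3(BJ)/def2-SVP in the gas phase in the series.

What about the step as a whole, from the separate molecules on the left to those on the right? In rising order of the reaction energy in electronic energy between the separate, relaxed molecules of the two sides at ωB97M-V/def2-TZVP//B3LYP-D3(BJ)/def2-SVP in the gas phase: the 3,5-difluorophenyl member, 1.9 kcal/mol, and the 3-(trifluoromethyl)phenyl member, 2.2 kcal/mol, and the 4-(methoxycarbonyl)phenyl member, 2.3 kcal/mol, about the same; the 3-methoxyphenyl member, 3.5 kcal/mol.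

Let us go to the top of the climb and ask how far the bonds have come there. The bond orders are of Wiberg's kind, in the IAO basis, at B3LYP-D3(BJ)/def2-SVP. The transition state is central in all four members.

To see this in the distances, remember what is travelling: H1 passes from C1 to C4, and H9 passes from O9 to O8. Each travelling hydrogen owns two of the four distances, so read them in pairs, one member at a time.

The optimised structure of the ester member has H1-C4 at 1.35 Å and H9-O8 at 1.17 Å and H1-C1 at 1.34 Å and O9-H9 at 1.21 Å at the transition state of the 4-(methoxycarbonyl)phenyl member, and on average the four forming and breaking bonds stand at 52% of their change in bond order. How evenly do the four bonds change? The answer here is a synchronicity of 0.98 at the transition state of the 4-(methoxycarbonyl)phenyl member. Taking the pairs in turn, at the transition state of the 4-(methoxycarbonyl)phenyl member, H1-C1 and H1-C4 are about equally far along, and at the transition state of the 4-(methoxycarbonyl)phenyl member, H9-O8 and O9-H9 are about equally far along.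

Turn to the difluorinated ring, where we meet H1-C4 at 1.34 Å and H9-O8 at 1.18 Å and H1-C1 at 1.34 Å and O9-H9 at 1.20 Å at the transition state of the 3,5-difluorophenyl member, along with a synchronicity of 0.98 at the transition state of the 3,5-difluorophenyl member. At the transition state of the 3,5-difluorophenyl member, H1-C4, H9-O8, H1-C1 and O9-H9 are about equally far along, and on average the four forming and breaking bonds stand at 52% of their change in bond order at the transition state of the 3,5-difluorophenyl member.

The trifluoromethyl ring brings H1-C4 at 1.35 Å and H9-O8 at 1.17 Å and H1-C1 at 1.34 Å and O9-H9 at 1.21 Å at the transition state of the 3-(trifluoromethyl)phenyl member, next to a synchronicity of 0.98 at the transition state of the 3-(trifluoromethyl)phenyl member. On average the four forming and breaking bonds stand at 52% of their change in bond order at the transition state of the 3-(trifluoromethyl)phenyl member, and at the transition state of the 3-(trifluoromethyl)phenyl member, H1-C4, H9-O8, H1-C1 and O9-H9 are about equally far along.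

And the methoxy ring brings H1-C4 at 1.35 Å and H9-O8 at 1.16 Å and H1-C1 at 1.34 Å and O9-H9 at 1.23 Å at the transition state of the 3-methoxyphenyl member, next to a synchronicity of 0.96 at the transition state of the 3-methoxyphenyl member. On average the four forming and breaking bonds stand at 53% of their change in bond order at the transition state of the 3-methoxyphenyl member. For its pairs of bonds, at the transition state of the 3-methoxyphenyl member, H1-C1 and H1-C4 are about equally far along, and H9-O8 and O9-H9 are about equally far along at the transition state of the 3-methoxyphenyl member.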